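Study notes, one change on a diene. Start from the drawing of the methoxymethyl member: `COC/[CH:5]=[CH:9]/[CH:4]=[CH2:6].CCC[CH:7]=[O:2]>>CCC[C@@H:7]1[CH2:6][CH:4]=[CH:9][C@@H:5](COC)[O:2]1`. C5, one end of the diene, carries the methoxymethyl group. C6, the other end, is a bare methylene end. The aldehyde carbon C7 carries a propyl chain, and O2 is its carbonyl oxygen. Two bonds form: C6-C7 and C5-O2. C4-C9 rises to a double bond. C6-C4 drops to a single bond, C9-C5 drops to a single bond, C7-O2 drops to a single bond. What closes is a ring of six atoms, one of them oxygen: `CCC[C@@H]1CC=C[C@@H](COC)O1`.

The other member starts from `[CH2:6]=[CH:4]/[CH:9]=[CH:5]/c1ccco1`, with a 2-furyl ring on C5 in place of the chain, and butanal stays as it is. The varied group stands directly on C5, an atom that forms a new bond.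

One would expect the 2-furyl ring to raise the diene's highest occupied orbital and to spread the positive charge developing at C5. The forecaster reasoned that the methoxymethyl group would act only inductively and stay close to a plain alkyl chain. The forecaster judged that the stabilisation of the transition state would outweigh what conjugation does for the diene ground state. The forecaster expected the 2-furyl member to have the lower barrier and guessed a size for the gap.

The level is ωB97M-V/def2-TZVP//B3LYP-D3(BJ)/def2-SVP in the gas phase, the energies are given in electronic energy and a barrier is counted from the separated molecules, unless something else is named. The blind forecast that the 2-furyl member would have the lower barrier does not hold: the barrier in electronic energy above the separated molecules at ωB97M-V/def2-TZVP//B3LYP-D3(BJ)/def2-SVP in the gas phase for the methoxymethyl member, 23.6 kcal/mol, is lower than that for the 2-furyl member, 26.5 kcal/mol. Concerning the margin, the blind forecast of 3.0 kcal/mol for the gap by which the 2-furyl member would lie below the other, both barriers taken in electronic energy above the separated molecules at ωB97M-V/def2-TZVP//B3LYP-D3(BJ)/def2-SVP in the gas phase, came out 5.9 kcal/mol too large. In the calculation, the barrier in electronic energy above the separated molecules at ωB97M-V/def2-TZVP//B3LYP-D3(BJ)/def2-SVP in the gas phase of the methoxymethyl member lies 2.9 kcal/mol below that of the 2-furyl member.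

Now the two transition states, both exo, with the reacting atoms in a ring of six. The varied group stands on C5. The bond to look at next is C5-O2, the one that closes on that atom. C5-O2 at the transition state of the 2-furyl member, 2.21 Å, is longer than that bond at the transition state of the methoxymethyl member, 2.09 Å. At the other end of the diene, the bond to check is C6-C7. C6-C7 at the transition state of the 2-furyl member, 1.91 Å, is shorter than that bond at the transition state of the methoxymethyl member, 2.03 Å.

Bond orders are Wiberg bond orders in the IAO basis, at B3LYP-D3(BJ)/def2-SVP. Taking the two forming bonds as a pair, the mean share of their change in bond order that the two forming bonds have made at the transition state of the 2-furyl member, 40%, and that at the transition state of the methoxymethyl member, 40%, are about the same. On how evenly they move, the synchronicity at the transition state of the 2-furyl member, 0.65, is smaller than that at the transition state of the methoxymethyl member, 0.81. Within the 2-furyl member, at the transition state of the 2-furyl member, C5-O2 is less advanced than C6-C7. Along the path, the transition state is central in both members.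

Then where the step ends: on the product side, the reaction energy in electronic energy between the separate, relaxed molecules of the two sides at ωB97M-V/def2-TZVP//B3LYP-D3(BJ)/def2-SVP in the gas phase for the methoxymethyl member, -27.6 kcal/mol, is lower than that for the 2-furyl member, -24.1 kcal/mol. A second look at the barriers: the barrier in electronic energy above the separated molecules at B3LYP-D3(BJ)/def2-SVP in the gas phase for the 2-furyl member, 21.4 kcal/mol, is higher than that for the methoxymethyl member, 18.0 kcal/mol.

Does the barrier go along with the C6-C7 distance at the transition state here?

In this pair the lower barrier in electronic energy above the separated molecules at ωB97M-V/def2-TZVP//B3LYP-D3(BJ)/def2-SVP in the gas phase goes with the longer C6-C7 distance at the transition state.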